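What can one say about the barrier and the transition state of this step from the structures alone?

Start with what the forecaster had in front of it. It could see the structures, the bonds that change, the level and the medium. It could see no number of the calculation. The step as drawn runs `CC/[C:8](=[CH:6]\CCC[CH:3]=[CH2:4])[CH:9]=[CH2:2]>>CC[C:8]1=[CH:9][CH2:2][CH2:4][C@@H:3]2CCC[C@@H:6]21`.

The step drawn here, read from left to right, is an intramolecular Diels-Alder reaction.

Let us read the drawing together. C6, C8, C9 and C2 make up the diene, and an ethyl group stands on C8. C3 and C4 are the terminal alkene, and a chain of three methylene carbons joins C3 to C6. The new bonds are C6-C3 and C2-C4. C8-C9 rises to a double bond, while C6-C8, C9-C2 and C3-C4 each drop to a single bond. The product carries a five-membered ring fused to a six-membered ring.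

Now follow the forecaster's reasoning. The forecaster reasoned that neither partner was polarised by a heteroatom. The forecaster expected the tether to hold the alkene near the diene, and it thought that folding the short chain would cost something in return. The forecaster concluded that the barrier should be an ordinary one for a thermal, unactivated intramolecular step.

For the two new bonds, the forecaster reasoned that the tether would make C6-C3 easier to reach. The forecaster expected C6-C3 to be the more advanced bond, and it expected C2-C4 to stay longer. On the position of the transition state, the forecaster reasoned that a strongly exothermic step should reach it before the midpoint, but it thought that the bond shortening still needed would keep it near the middle. The forecaster concluded that the transition state should be central.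

With that in mind, we can take the calculation one item at a time. Energies are given in electronic energy at ωB97M-V/def2-TZVP//B3LYP-D3(BJ)/def2-SVP in the gas phase and a barrier is counted from the minimum at the reactant end of the path, unless something else is named. Across the whole step the calculation reports a -42.4 kcal/mol reaction energy between the minima at the two ends of the path, in electronic energy at ωB97M-V/def2-TZVP//B3LYP-D3(BJ)/def2-SVP in the gas phase. The climb itself comes out as a barrier of 25.5 kcal/mol above the minimum at the reactant end of the path, in electronic energy at ωB97M-V/def2-TZVP//B3LYP-D3(BJ)/def2-SVP in the gas phase. The blind forecast of 26.0 kcal/mol for the barrier in electronic energy above the minimum at the reactant end of the path at ωB97M-V/def2-TZVP//B3LYP-D3(BJ)/def2-SVP in the gas phase was 0.5 kcal/mol too high, which counts as a hit.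

Next, look at how the path runs and at the distances. Along the path the bonds change in one stage. The new bond between the tether's end and the diene appears as C6-C3 at 1.55 Å at the product end of the path, and the optimised saddle point has C6-C3 at 2.34 Å at the transition state. The forecast of 2.20 Å for C6-C3 was 0.14 Å too short, which counts as a hit. The other new bond appears as C2-C4 at 1.53 Å at the product end of the path, and the saddle point has C2-C4 at 2.18 Å at the transition state. The forecast of 2.45 Å for C2-C4 was 0.27 Å too long.

That leaves the question of how far the bonds have come. The bond orders are of Wiberg's kind, in the IAO basis and the charges are IAO charges, at B3LYP-D3(BJ)/def2-SVP. The forming bonds show a bond order of 0.31 for C6-C3 at the transition state and a bond order of 0.40 for C2-C4. Inside the diene unit the calculation has a bond order of 1.35 for C8-C9, a bond order of 1.48 for C6-C8 and a bond order of 1.49 for C9-C2. The alkene partner shows a bond order of 1.53 for C3-C4. Measured against the whole change, C6-C3 stands at 32% of its change in bond order, and C2-C4 stands at 40% of its change in bond order. The forecast that C6-C3 would be the more advanced bond does not hold: C2-C4 is shorter and further along. On average the two forming bonds stand at 36% of their change in bond order. The blind forecast that the transition state would be central does not hold: this is an early transition state.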